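The forecaster reasoned first that the carbon bearing two hydroxyl groups and an amino group should be prone to expel one substituent while a carbon-oxygen double bond forms. It reasoned that the amino nitrogen would leave by bonding to the imine nitrogen, and that the hydroxyl hydrogen would go over to the imine carbon in the same event. The forecaster thought that moving a heavy nitrogen between two centres while a hydrogen shifts around a wide loop would demand an awkward, highly ordered transition state. It reasoned further that a new nitrogen-nitrogen bond should be weak and that the two nitrogen atoms would repel on approach. The forecaster concluded that the barrier should be high. For the hydrogen shift the forecaster assumed that the oxygen-hydrogen bond would be stretched beyond its resting length, and that the new carbon-hydrogen bond would still be long. The forecaster judged that a strong driving force would be partly offset by the reorganisation of the heavy atoms, so that the transition state should be central.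

Now the structures themselves. The reactant is `O[C:4](CC[N:9]=[CH2:1])([OH:5])[NH2:2]` and the product is `O[C:4](CC[N:9]([CH3:1])[NH2:2])=[O:5]`. In the reactant C4 carries two hydroxyl groups and the amino nitrogen N2, and a chain of two methylene groups ties C4 to the imine nitrogen N9, which is doubly bonded to the methylene carbon C1. In the product C1 is a methyl carbon on N9, N2 sits on N9, and C4 is the carbon of a carboxylic acid group. Between the two pictures C1-H5 forms and N9-N2 forms. O5-H5 breaks and C4-N2 breaks. C4-O5 rises to a double bond, and C1-N9 drops to a single bond. The six reacting atoms, C1, H5, O5, C4, N2 and N9, make up a ring at the saddle point.

How far apart are these atoms there? The calculation gives lengths of 1.26 Å for C1-H5 and 1.96 Å for N9-N2 and 1.39 Å for O5-H5 and 1.51 Å for C4-N2 at the transition state. For the electronic side of that picture, by bond order is meant the Wiberg bond order in the IAO basis, by charge the IAO charge, at B3LYP-D3(BJ)/def2-SVP on the data set's geometries. On the hydrogen shift the calculation finds that O5-H5 has made 63% of its change in bond order at the transition state, and C1-H5 has made 60% of its change in bond order. On the nitrogen shift it finds that N9-N2 has made 51% of its change in bond order, and C4-N2 has made 15% of its change in bond order. Over the whole set, the four forming and breaking bonds have made 47% of their change in bond order on average. The two bonds that change their order without forming or breaking come out with a C4-O5 bond order of 1.15 and a C1-N9 bond order of 1.27.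

How high is the saddle point? For all energies that come next, the level is B3LYP-D3/TZVP in the gas phase and the energies are given in electronic energy, unless something else is named; a barrier is counted from the reactant as the data set optimised it on its own. The RGD1 data set gives the energies, at B3LYP-D3/TZVP; ours, on the set's geometries, are the bond orders and charges, at B3LYP-D3(BJ)/def2-SVP; the set assigned the saddle point to this reaction with a trained classifier, and it reports no path followed from it at a DFT level. For the forward direction the calculation gives a 69.6 kcal/mol barrier in electronic energy at B3LYP-D3/TZVP in the gas phase (above the reactant as the data set optimised it on its own). Between the two sides it gives a reaction energy of 3.7 kcal/mol in electronic energy at B3LYP-D3/TZVP in the gas phase (between the molecules of the two sides, each as the data set optimised it on its own). For the way back it gives a reverse barrier in electronic energy at B3LYP-D3/TZVP in the gas phase (above the product as the data set optimised it on its own) that comes to 66.0 kcal/mol.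

That leaves the four items of the forecast. On the height: the blind forecast of 50.0 kcal/mol for the barrier in electronic energy at B3LYP-D3/TZVP in the gas phase (above the reactant as the data set optimised it on its own) lies 19.6 kcal/mol under the calculated value. On the character of the saddle point: the blind forecast that the transition state would be central holds: this is a central transition state. On the new bond to hydrogen: the blind forecast of 1.35 Å for C1-H5 at the transition state is 0.09 Å longer than the calculated value and counts as a hit. On the old bond to hydrogen: the forecast of 1.25 Å for O5-H5 is 0.14 Å shorter than the calculated value and counts as a hit.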